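`C[C:3](=O)[C@H:8](N)/[C:9](C)=[CH:7]/N`

We start with a ring of four atoms, C3, C8, C9 and C7, the ring in which the bonds change. Here is the reaction on the board: `C[C:3](=O)[C@H:8](N)/[C:9](C)=[CH:7]/N>>C[C:3](=O)[C@H:7](N)/[C:9](C)=[CH:8]\N`. Let us read the left side slowly. C3 is the carbonyl carbon of an acetyl group, and it is bonded to C8. C8 carries an amino group and a hydrogen and is a stereocentre as drawn. C8 is also bonded to C9, which bears a methyl group and is joined by a double bond to C7, and C7 carries a hydrogen and a second amino group. Now the right side. The acetyl group is bonded to C7, which now carries the amino group and the hydrogen as a stereocentre, and the double bond runs from C9 to C8.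

Reading across the arrow, C3-C7 forms and C8-C3 breaks; C9-C7 drops to a single bond and C8-C9 rises to a double bond. One bond forms and one breaks, and the acetyl group passes from one end of the chain C8, C9, C7 to the other end. The drawing gives us the atoms and the bonds. The path is what we walk through now.

To keep our numbers straight, we agree on two conventions. Barriers are counted from the minimum at the reactant end of the path; unless something else is named they are given in electronic energy, in the gas phase, at B3LYP-D3(BJ)/def2-SVP. Also, by bond order is meant the Wiberg bond order in the IAO basis.

On this walk we keep our eyes on two bonds, C8-C3 and C3-C7. 24% into the stretch of the path in which the bonds change, the electronic energy at B3LYP-D3(BJ)/def2-SVP in the gas phase stands at 46.3 kcal/mol above the minimum at the reactant end of the path; C3-C7 is 2.48 Å long (bond order 0.11), C8-C3 is 1.92 Å long (0.61).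

Where along the path does the transition state lie? The transition state lies at 50% of the stretch of the path in which the bonds change, and judged by how far the bond changes have come, the transition state is central.

How high does the transition state stand? We find a 57.6 kcal/mol barrier in electronic energy above the minimum at the reactant end of the path at B3LYP-D3(BJ)/def2-SVP in the gas phase. Beside it stands a 66.0 kcal/mol barrier in electronic energy above the minimum at the reactant end of the path at ωB97M-V/def2-TZVP//B3LYP-D3(BJ)/def2-SVP in the gas phase.

Now to the acetyl carbon and its two partners: do C8-C3 and C3-C7 change together or one after the other? Along the path C3-C7 lags behind C8-C3. C8-C3 is half changed at 33% of the stretch of the path in which the bonds change, and C3-C7 is half changed at 68% of that stretch.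

We go on along the path and look once more at C3, C7 and C8. 99% into the stretch of the path in which the bonds change, the electronic energy at B3LYP-D3(BJ)/def2-SVP in the gas phase stands at 20.6 kcal/mol above the minimum at the reactant end of the path; C3-C7 is 1.62 Å long (bond order 0.85), C8-C3 is 2.78 Å long (0.04). The point at 99% of that stretch is not the path's end: its energy stands 20.8 kcal/mol above the minimum at the product end of the path. The calculation gives a reaction energy of -0.2 kcal/mol in electronic energy between the minima at the two ends of the path at B3LYP-D3(BJ)/def2-SVP in the gas phase.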